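What barrier and what reaction energy does the calculation give for the step `C[C:4](=[S:7])[O:5][c:3]1ccc(C(=O)C(F)(F)F)cc1>>C[C:4]([S:7][c:3]1ccc(C(=O)C(F)(F)F)cc1)=[O:5]` at each level of theory used for it?

C3-S7 has to form and C3-O5 has to break. In the same step C4-S7 drops to a single bond and O5-C4 rises to a double bond. As drawn, from left to right, this step is a 1,3 shift of an aryl group from oxygen to sulfur in O-aryl thiono compounds. The ring that moves carries, opposite C3, a carbonyl group bearing a trifluoromethyl group, and C4 carries a methyl group. The saddle point between `CC(=S)Oc1ccc(C(=O)C(F)(F)F)cc1` and `CC(=O)Sc1ccc(C(=O)C(F)(F)F)cc1` and the minima on both sides were optimised at B3LYP-D3(BJ)/def2-SVP, and every other level in this answer is a single point on those structures.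

Two questions are open. How high is the saddle point above the reactant, and where does the product lie? And how far do these numbers differ from level to level?

The setting, unless another is named: electronic energy, B3LYP-D3(BJ)/def2-SVP, the gas phase, with a barrier measured from the reactant at its lowest located minimum. The climb to the saddle point comes out as a barrier that comes to 38.3 kcal/mol in electronic energy above the reactant at its lowest located minimum at B3LYP-D3(BJ)/def2-SVP in the gas phase. The whole step has a reaction energy of -10.8 kcal/mol in electronic energy between the reactant and the product, each at its lowest located minimum at B3LYP-D3(BJ)/def2-SVP in the gas phase.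

A second functional comes next, on the same basis set, and the calculation has a barrier that comes to 38.4 kcal/mol in electronic energy above the reactant at its lowest located minimum at PBE0-D3(BJ)/def2-SVP//B3LYP-D3(BJ)/def2-SVP in the gas phase. For the product side, the same single points yield a reaction energy of -10.9 kcal/mol in electronic energy between the reactant and the product, each at its lowest located minimum at PBE0-D3(BJ)/def2-SVP//B3LYP-D3(BJ)/def2-SVP in the gas phase. With B3LYP-D3(BJ)/def2-SVP as the reference, PBE0-D3(BJ)/def2-SVP//B3LYP-D3(BJ)/def2-SVP moves the barrier, counted from the reactant at its lowest located minimum, by no more than 0.1 kcal/mol, in electronic energy in the gas phase: the two values count as about the same.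

A third functional is taken with two basis sets in turn. With the first of them, the step has a barrier that comes to 43.7 kcal/mol in electronic energy above the reactant at its lowest located minimum at M06-2X/6-31G(d)//B3LYP-D3(BJ)/def2-SVP in the gas phase. The product side of that pair of single points shows a reaction energy of -8.5 kcal/mol in electronic energy between the reactant and the product, each at its lowest located minimum at M06-2X/6-31G(d)//B3LYP-D3(BJ)/def2-SVP in the gas phase. With B3LYP-D3(BJ)/def2-SVP as the reference, M06-2X/6-31G(d)//B3LYP-D3(BJ)/def2-SVP gives a barrier, counted from the reactant at its lowest located minimum, that is 5.4 kcal/mol higher, in electronic energy in the gas phase.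

The second basis set gives a barrier that comes to 42.2 kcal/mol in electronic energy above the reactant at its lowest located minimum at M06-2X/def2-TZVP//B3LYP-D3(BJ)/def2-SVP in the gas phase. The overall change there is a reaction energy of -10.5 kcal/mol in electronic energy between the reactant and the product, each at its lowest located minimum at M06-2X/def2-TZVP//B3LYP-D3(BJ)/def2-SVP in the gas phase. With B3LYP-D3(BJ)/def2-SVP as the reference, M06-2X/def2-TZVP//B3LYP-D3(BJ)/def2-SVP gives a barrier, counted from the reactant at its lowest located minimum, that is 3.9 kcal/mol higher, in electronic energy in the gas phase.

The last functional also comes with two basis sets. Its first basis set yields a barrier that comes to 39.6 kcal/mol in electronic energy above the reactant at its lowest located minimum at ωB97X-D/6-311+G(d,p)//B3LYP-D3(BJ)/def2-SVP in the gas phase. For the overall change, the calculation has a reaction energy of -11.8 kcal/mol in electronic energy between the reactant and the product, each at its lowest located minimum at ωB97X-D/6-311+G(d,p)//B3LYP-D3(BJ)/def2-SVP in the gas phase. With B3LYP-D3(BJ)/def2-SVP as the reference, ωB97X-D/6-311+G(d,p)//B3LYP-D3(BJ)/def2-SVP gives a barrier, counted from the reactant at its lowest located minimum, that is 1.3 kcal/mol higher, in electronic energy in the gas phase.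

Its second basis set brings a barrier that comes to 40.0 kcal/mol in electronic energy above the reactant at its lowest located minimum at ωB97X-D/def2-TZVP//B3LYP-D3(BJ)/def2-SVP in the gas phase. The product side closes the list with a reaction energy of -12.2 kcal/mol in electronic energy between the reactant and the product, each at its lowest located minimum at ωB97X-D/def2-TZVP//B3LYP-D3(BJ)/def2-SVP in the gas phase. With B3LYP-D3(BJ)/def2-SVP as the reference, ωB97X-D/def2-TZVP//B3LYP-D3(BJ)/def2-SVP gives a barrier, counted from the reactant at its lowest located minimum, that is 1.7 kcal/mol higher, in electronic energy in the gas phase.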